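What the two paths share is a skeleton. The methylene hydrogen path sets out from `C[S@:2](=[O:1])[C:7](C)(C)[CH2:5]CCC#N`, the methyl hydrogen path from `C[S@@:2](=[O:1])[C:7](C)([CH3:8])CCCC#N`, and the two drawings differ only in the hand at sulfur. These are mirror images, and either enantiomer can take either path. S2 carries a methyl group and O1, and it is bound to C7. C7 also bears two methyl groups and a chain of three methylene groups that ends in the cyano group.

They also share what happens at sulfur. In each path O1 takes a hydrogen from a carbon bound to C7, and C7-S2 breaks in the same step. One bond forms and two break in each path. The cyano group stands apart from all of this, and both paths give `CSO` beside an alkene.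

Where, then, is the fork? It lies in which carbon gives up its hydrogen. The methylene hydrogen path is drawn as `C[S@:2](=[O:1])[C:7](C)(C)[CH2:5]CCC#N>>C[S:2][OH:1].C[C:7](C)=[CH:5]CCC#N`. Here C5, the chain carbon next to C7, gives H5 to O1: H5-O1 forms, H5-C5 breaks, S2-O1 drops to a single bond, and C5-C7 rises to a double bond. The alkene `C[C:7](C)=[CH:5]CCC#N` keeps both methyl groups on C7, and the rest of the chain stays on C5.

The methyl hydrogen path is drawn as `C[S@@:2](=[O:1])[C:7](C)(CCCC#N)[CH3:8]>>C[S:2][OH:1].C[C:7](CCCC#N)=[CH2:8]`. Here C8, one of the methyl carbons on C7, gives H8 to O1: H8-O1 forms, H8-C8 breaks, S2-O1 drops to a single bond, and C8-C7 rises to a double bond. The alkene `[CH2:8]=[C:7](C)CCCC#N` has C8 as a methylene end, and C7 keeps the other methyl group and the chain.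

Three questions stand open. What does each path look like at its top? What barrier does each path have from its reactant? And do the transition states differ in any respect?

Start with the geometry of the hydrogen transfer. The optimised structure for the chain carbon has lengths of 1.30 Å for H5-O1 and 1.30 Å for H5-C5 and 2.51 Å for C7-S2 at the transition state of the methylene hydrogen path. Its counterpart for the methyl carbon has lengths of 1.30 Å for H8-O1 and 1.32 Å for H8-C8 and 2.50 Å for C7-S2 at the transition state of the methyl hydrogen path.

Now the heights of the two barriers. Unless the sentence names something else, read every energy as electronic energy at ωB97M-V/def2-TZVP on geometries from B3LYP-D3(BJ)/def2-SVP in the gas phase and every barrier as measured from the reactant at its lowest located minimum. The barrier in electronic energy above the reactant at its lowest located minimum at ωB97M-V/def2-TZVP//B3LYP-D3(BJ)/def2-SVP in the gas phase on the methyl hydrogen path, 34.8 kcal/mol, and that on the methylene hydrogen path, 34.8 kcal/mol, are about the same. Written as a gap, the barrier in electronic energy above the reactant at its lowest located minimum at ωB97M-V/def2-TZVP//B3LYP-D3(BJ)/def2-SVP in the gas phase of the methylene hydrogen path and that of the methyl hydrogen path lie 0.0 kcal/mol apart, which counts as about the same. Does the calculation name one of the two paths on this count? The methylene hydrogen path and the methyl hydrogen path lie too close to name a winner.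

What about the bond changes at the two transition states? Here bond orders are Wiberg bond orders in the IAO basis, at B3LYP-D3(BJ)/def2-SVP. Side by side, the two paths are about the same in the C7-S2 distance, the mean share of their change in bond order that the three forming and breaking bonds have made and the synchronicity, all at the transition state.

Within each path, which of the two bonds to the moving hydrogen has come further? At the transition state of the methylene hydrogen path, H5-C5 and H5-O1 are about equally far along. For the methyl carbon, H8-C8 and H8-O1 are about equally far along at the transition state of the methyl hydrogen path.

Where does each transition state stand between its two ends? The transition state is central in both paths.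

The two sides of each reaction remain to be compared. How do the separate products stand against the starting molecule in the two paths? The reaction energy in electronic energy between the separate, relaxed molecules of the two sides at ωB97M-V/def2-TZVP//B3LYP-D3(BJ)/def2-SVP in the gas phase on the methyl hydrogen path, 17.5 kcal/mol, and that on the methylene hydrogen path, 16.8 kcal/mol, are about the same.

Another pair of barriers comes from the method that gave the geometries. The barrier in electronic energy above the reactant at its lowest located minimum at B3LYP-D3(BJ)/def2-SVP in the gas phase on the methyl hydrogen path, 23.3 kcal/mol, and that on the methylene hydrogen path, 22.6 kcal/mol, are about the same.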